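Start at the reactant end of the path, where every bond is still as drawn on the left of this scheme: `C[C:8]#[N+:1][O-:2].CO[C@@H](C)[CH:3]=[O:5]>>CO[C@@H](C)[C@H:3]1[O:2][N:1]=[C:8](C)[O:5]1`. As drawn, from left to right, this step is a 1,3-dipolar cycloaddition of a nitrile oxide to a carbonyl group.

Take the left-hand molecule with its labels in view. C8 carries a methyl group and is drawn with a triple bond to N1. N1 carries a formal plus charge and is bonded to O2, which carries a formal minus charge. You can see that the chain C8, N1, O2 has two ends, C8 and O2. Now the other molecule. C3 carries one hydrogen, a double bond to O5, and a carbon that bears a methoxy group and a methyl group. There is your second pair of ends, C3 and O5.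

Now read the right-hand side of the scheme. C8-O5 and O2-C3 are new bonds, so two bonds form. Trace the ring with your finger: C3, O2, N1, C8, O5 and back to C3, five atoms in all. O5-C3 drops to a single bond. C8-N1 is drawn as a double bond on this side, and the formal charges on N1 and O2 are gone. C3 now carries two oxygens, O2 and O5, along with its hydrogen and its side chain.

A word on the energies: energies are given in electronic energy at B3LYP-D3(BJ)/def2-SVP in the gas phase, unless something else is named, and a barrier is counted from the complex of the two partners. And a word on the bonds: bond orders are Wiberg bond orders in the IAO basis and charges are IAO charges.

Keep your eye on the two pairs, C8 with O5 and O2 with C3, as you walk along the path. At 23% of the stretch of the path in which the bonds change the electronic energy at B3LYP-D3(BJ)/def2-SVP in the gas phase is 12.7 kcal/mol above the complex of the two partners, with C8-O5 at 2.19 Å (bond order 0.11), O2-C3 at 2.27 Å (0.17).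

Where does the transition state lie? The transition state comes at 42% of the stretch of the path in which the bonds change. How high is it? The climb comes out as a barrier of 16.2 kcal/mol in electronic energy above the complex of the two partners at B3LYP-D3(BJ)/def2-SVP in the gas phase. Right beside it stands a barrier of 16.5 kcal/mol in electronic energy above the complex of the two partners at ωB97M-V/def2-TZVP//B3LYP-D3(BJ)/def2-SVP in the gas phase.

How far have the bond changes come at that transition state? Judged by how far the bond changes have come at the transition state, 31% on average (under 40% early, over 60% late), the transition state is early; the per cent of the stretch says where it lies on the way, which is another measure. Along the path the bonds change in one stage.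

Now walk on and look again at C8 with O5 and at O2 with C3. At 98% of the stretch of the path in which the bonds change the electronic energy at B3LYP-D3(BJ)/def2-SVP in the gas phase is 22.6 kcal/mol below the complex of the two partners, with C8-O5 at 1.40 Å (bond order 1.00), O2-C3 at 1.55 Å (0.87). At 98% of that stretch the path is not yet at its end: the energy there lies 5.3 kcal/mol above the minimum at the product end of the path. The calculation gives a reaction energy of -27.9 kcal/mol in electronic energy between the minima at the two ends of the path at B3LYP-D3(BJ)/def2-SVP in the gas phase. This step's reaction energy is better taken from ωB97M-V/def2-TZVP, which on the same geometries gives -35.9 kcal/mol.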